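Before any calculation there is only the drawing: `C(C)[N:7](Cc1nc2n(c1)c(N1CCN(C)CC1)ccc2)[C@H]1CCCc2c1nccc2.[CH3:4][Br:6]>>CC[N@@+:7](Cc1cn2c(N3CCN(C)CC3)cccc2n1)([C@H]1CCCc2cccnc21)[CH3:4].[Br-:6]`. The step is a displacement of halide from an alkyl halide by a tertiary amine. The forecaster could see this step, the atoms of both changing bonds and the setting, and it could see no number. N7 carries an ethyl group, a methylene group on the fused ring system and a carbon of a saturated ring. C4 is the carbon of the bromomethane, and Br6 is its bromine. N7-C4 forms and C4-Br6 breaks, which leaves a cation and a bromide anion.

What can be reasoned from the drawing alone? The forecaster reasoned that two neutral molecules would become an ion pair, at a cost offset only by the attraction within the pair and the polarizability of the large substrate. The forecaster argued that the branching at N7 should hinder even a small methyl group and add energy to the barrier. It expected the large ring framework to ease the barrier in turn. The forecaster judged the height of the barrier from these opposing effects. The forecaster expected C4-Br6 to be stretched well beyond its normal length at the transition state. The forecaster also expected N7-C4 to be clearly longer there than a finished bond, and slightly longer than in an unhindered amine.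

What can test this reasoning? A source of numbers has to be named.

The structures and energies come from a neural network potential named OrbMol v2. Values are gas-phase electronic energy, measured from the separated molecules, except where stated.

What is the barrier, then? The step has a barrier that comes to 15.1 kcal/mol. The blind guess of 18.0 kcal/mol for the barrier ended up 2.9 kcal/mol too high. The path began from a single initial conformer.

Next, what do the two bonds look like? A bond order needs a definition. Bond orders (Wiberg) and charges stem from GFN2-xTB.

How straight is the line through the three reacting atoms? The computation returns an angle N7-C4-Br6 of 176° at the saddle point.

What has to be known about the breaking bond? Its strength comes as C4-Br6 with a bond order of 0.62 in the transition structure. The optimised structures have C4-Br6 at 1.94 Å in the path's first minimum and a C4-Br6 distance of 2.40 Å in the transition state. The forecast of 2.50 Å for C4-Br6 lay 0.10 Å too long.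

The same two questions apply to the forming bond. Its strength comes as N7-C4 with a bond order of 0.32. Its distances are an N7-C4 distance of 1.50 Å at the product end and an N7-C4 distance of 2.06 Å at the transition state. The forecast of 2.03 Å for N7-C4 was 0.03 Å too short. The potential approximates ωB97M-V/def2-TZVPD.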